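The case opens at the reactant end of the path, where the two partners still carry every bond they are drawn with, and the reaction as drawn is `CC[C:7]#[N+:2][N-:5]C.CC(C)(C)[C:1]#[CH:4]>>CC[c:7]1[n:2][n:5](C)[c:1](C(C)(C)C)[cH:4]1`. The step drawn here, read from left to right, is a 1,3-dipolar cycloaddition of a nitrile imine to an alkyne.

Take the structures one at a time. In `CC[C:7]#[N+:2][N-:5]C`, the reacting chain runs through three atoms: C7 is triply bonded to N2, N2 bears the formal positive charge and is singly bonded to N5, and N5 bears the formal negative charge. C7 also carries an ethyl group, and N5 carries a methyl group. In `CC(C)(C)[C:1]#[CH:4]`, C1 and C4 share the triple bond; C1 carries the tert-butyl group and C4 carries one hydrogen. Across the arrow, in `CC[c:7]1[n:2][n:5](C)[c:1](C(C)(C)C)[cH:4]1`, the atoms C7, N2, N5, C1 and C4 make up a ring of five atoms, and each group stays on the atom that carried it. Two bonds form to close that ring: C7-C4 joins the carbon bearing the ethyl group to the hydrogen-bearing carbon, and N5-C1 joins the methylated nitrogen to the carbon bearing the tert-butyl group. Neither formal charge remains in the product as drawn. The drawing names these bonds; what the path does with them is left to the calculation.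

For what comes next, unless something else is named, an energy here is an electronic energy at B3LYP-D3(BJ)/def2-SVP in the gas phase and a barrier is counted from the complex of the two partners. By bond order is meant the Wiberg bond order in the IAO basis, by charge the IAO charge.

The atoms to watch are C7 and C4 on one side of the ring, N5 and C1 on the other. 3% into the stretch of the path in which the bonds change, the electronic energy at B3LYP-D3(BJ)/def2-SVP in the gas phase stands at 9.2 kcal/mol above the complex of the two partners; C7-C4 is 2.50 Å long (bond order 0.09), N5-C1 is 2.84 Å long (0.06).

Where does the transition state lie? 18% of the stretch of the path in which the bonds change lies before the transition state. The two forming bonds have made 15% of their change in bond order at the transition state, on average: by that measure (under 40% early, over 60% late) it is early; where it lies on the way, in per cent of the stretch, is another measure.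

How high does that transition state stand? The calculation gives an 11.3 kcal/mol barrier in electronic energy above the complex of the two partners at B3LYP-D3(BJ)/def2-SVP in the gas phase. Beside it stands a 13.2 kcal/mol barrier in electronic energy above the complex of the two partners at ωB97M-V/def2-TZVP//B3LYP-D3(BJ)/def2-SVP in the gas phase. The path has a single stage.

Do C7-C4 and N5-C1 change together or one after the other? Along the path C7-C4 changes before N5-C1. In the calculation, C7-C4 is half changed at 36% of the stretch of the path in which the bonds change, and N5-C1 is half changed at 57% of that stretch.

Next on the path, the atoms to read are again C7, C4, N5 and C1. 74% into the stretch of the path in which the bonds change, the electronic energy at B3LYP-D3(BJ)/def2-SVP in the gas phase stands at 44.4 kcal/mol below the complex of the two partners; C7-C4 is 1.48 Å long (bond order 1.12), N5-C1 is 1.90 Å long (0.84). The point at 74% of that stretch is not the path's end: its energy stands 57.7 kcal/mol above the minimum at the product end of the path. For the step as a whole, the computed balance is a -102.1 kcal/mol reaction energy in electronic energy between the minima at the two ends of the path at B3LYP-D3(BJ)/def2-SVP in the gas phase.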